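Let me look at what is drawn: `C(C[CH2:4][Br:7])C[N:5]([C@H](C(=O)N)C)Cc1c(cc(OCc2cccc(F)c2)cc1)C>>c1c(F)cc(COc2ccc(c(C)c2)C[N+:5]2([C@@H](C)C(N)=O)CCC[CH2:4]2)cc1.[Br-:7]`.

The forecaster reasoned that a neutral amine would give two ions here. The drawing shows a displacement of bromide by an amine of the same chain, which closes a ring. I fix the bonds before anything else. N5-C4 forms and C4-Br7 breaks. Br7 sits on C4, at the end of a chain of four carbons. The ring in the product has five atoms. The nitrogen of the product carries a positive charge, and the bromine leaves as bromide.

Now back to the forecaster's line of thought. The forecaster argued that only the mutual attraction of the ions and the molecule itself would stabilise that charge. It concluded that the transition state should be late and should lie high in energy. The forecaster reasoned that the groups on N5 would raise the barrier a little, and that the neighbouring amide would weaken the lone pair of N5. It thought the four-carbon tether would allow a collinear approach of N5, C4 and Br7. The forecaster assumed that only a few rotors would freeze, so that the free energy barrier would stay close to the electronic one. It also reasoned that the primary amide could reach the departing bromide and lower the barrier. The forecaster expected that contact to favour a slightly looser leaving group. It expected C4-Br7 to be strongly stretched at the saddle point. It expected N5-C4 to be well developed there, given the late character.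

I turn to the calculation now.

OrbMol v2 (a neural network potential) yielded both geometries and energies. One convention covers the energies: the zero is the starting minimum, with gas-phase free energy (298 K and 1 atm, Grimme's treatment of low modes), unless said otherwise.

How high is the climb? The computation shows a barrier that comes to 28.6 kcal/mol. The blind guess of 24.0 kcal/mol for the barrier came out 4.6 kcal/mol too low. A single initial conformer lies behind the barrier.

I note the balance of the step too. It has a reaction energy that comes to -0.1 kcal/mol from start to end of the path, the products lying together as an ion pair.

Next I want the state of the two bonds. GFN2-xTB yielded the Wiberg bond orders. I read a bond order of 0.55 for C4-Br7 at the transition state, beside a bond order of 0.32 for N5-C4. By these bond orders, the transition state lies earlier than the forecaster expected.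

Now the lengths, one bond at a time. I begin with the breaking bond and note a C4-Br7 distance of 1.96 Å in the path's first minimum. Next comes C4-Br7 at 2.49 Å in the transition state. The guess of 2.60 Å for C4-Br7 ended up 0.11 Å too long.

The forming bond gets the same treatment. I write down N5-C4 at 1.52 Å at the path's end. Beside it stands N5-C4 at 2.05 Å at the saddle. The forecast of 2.05 Å for N5-C4 proved right to the printed digit. The potential imitates ωB97M-V/def2-TZVPD.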